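`CC/[C:10](=[CH:6]/[N-:9][N+:8]#[C:7]C)[CH3:3]`

What sits at the reacting atoms? C7, the nitrile carbon, carries a methyl group. C3 is itself a methyl carbon, bound to C10, and C10 also bears an ethyl group.

The step as drawn is `CC/[C:10](=[CH:6]/[N-:9][N+:8]#[C:7]C)[CH3:3]>>CC[C:10](/[CH:6]=[N:9]\[N:8]=[CH:7]\C)=[CH2:3]`.

As drawn, from left to right, this step is a [1,6] shift of hydrogen from a methyl group, cis to the dipole on the far carbon of the vinyl group, to the nitrile carbon of an N-vinyl nitrile imine, giving an azine.

This shift is one of two rival steps of this nitrile imine, and this calculation does not show it to beat the other, ring closure to a 4H-pyrazole.

What is each molecule? The reactant on the left is an open chain with formal charges: plus on N8, minus on N9. The product on the right is an open-chain azine with no formal charges, and C3 is now a methylene end.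

Which bonds are new on the product side, and which are gone? H3-C7 forms, giving C7 a hydrogen beside its methyl group. H3-C3 breaks, and the methyl carbon C3 is left with two hydrogens.

How are the carbon and nitrogen bonds redrawn? C3-C10 rises to a double bond, and C6-N9 rises to a double bond. C10-C6 drops to a single bond. N8-C7 drops from a triple bond to a double bond.

Geometries, harmonic frequencies and energies are all computed at B3LYP-D3(BJ)/def2-SVP in the gas phase; the two reaction energies told here are taken between the reactant and the product, each at its lowest located minimum, as the product side's energy less the reactant side's; in this class one molecule becomes another; 298.15 K, every species an ideal gas at 1 atm; the entropy term means minus the temperature times the entropy of the product side less that of the reactant side, so lost entropy shows as a plus.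

In electronic energy the reaction energy is -18.8 kcal/mol, in free energy -16.9 kcal/mol: this step's correction comes to +1.9 kcal/mol.

By itself the entropy term is +1.7 kcal/mol: no molecule is gained or lost, so almost none of the free motion becomes vibration, or vibration free motion; zero-point energy and thermal enthalpy make up the other +0.2 kcal/mol of the correction.

Taking every class together, over 17,607 computed steps in which one molecule becomes another, none larger than 26 non-hydrogen atoms, the corrections centre on a median of +0.1 kcal/mol, with four in five between -1.6 kcal/mol and +3.1 kcal/mol; so the rule by the count of molecules reads, for a step of no known class: its electronic reaction energy unchanged, with 3.0 kcal/mol as the margin.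

Counting this class alone, 99 steps give a median correction of +1.4 kcal/mol, four in five between +0.6 kcal/mol and +2.5 kcal/mol; this step's own correction lies inside that range.

The class's own rule puts the reaction energy in free energy of a further step of the class at its electronic reaction energy plus 1.4 kcal/mol, margin 1.1 kcal/mol, that range's farthest reach from its median, which covers at least four in five of the counted steps; a margin here is on the correction alone, not on the reaction energy's own accuracy; the class's margin, 1.1 kcal/mol, is more than half of its median correction's 1.4 kcal/mol: the class's rule tells the sign of the correction rather than its size.

On this step the rule by the count of molecules adds nothing: -18.8 kcal/mol against -16.9 kcal/mol computed, 1.9 kcal/mol apart, inside the count's margin of 3.0 kcal/mol.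

The class's rule yields -18.8 kcal/mol plus 1.4 kcal/mol, that is -17.4 kcal/mol, and leaves 0.5 kcal/mol to the computed -16.9 kcal/mol: inside the class's margin of 1.1 kcal/mol; of the two the class's rule lands nearer.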